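How high is the barrier when a hydrogen on rhodium passes to the end carbon of an alkene attached to a uracil nucleoside? The step reads as follows: `[RhH2+:4]<-1<-2(<-[P:1](C)(CCC[P:2]1(C)C)C)(<-[CH:5](=[CH2:3]2)c1c(=O)[nH]c(n(c1)[C@H]1[C@H](O)[C@H](O)[C@@H](C)O1)=O)<-[OH]C>>[RhH+:4]<-1([C@@H:5](c2cn([C@@H]3O[C@H](C)[C@@H](O)[C@H]3O)c(=O)[nH]c2=O)[CH3:3])(<-[P:1](C)(C)CCC[P:2]1(C)C)<-[OH]C`. The step is a hydride shift from a cationic rhodium dihydride to the end carbon of a bound alkene. The alkene carbon C5 carries the uracil ring, and a ring nitrogen of the uracil holds a sugar ring with hydroxyl groups and a methyl group. Both geometries and energies were taken from OrbMol v2, a neural network potential. At the start Rh4 holds bis(dimethylphosphino)propane and methanol. Beside H4, Rh4 holds a further hydride and the side-on alkene C5-C3. The whole bears a single positive charge in all, and no counterion was included. The alkene starts lined up with the bond from Rh4 to H4, so no turn is in the barrier.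

A blind forecast saw the drawing, the type of step and a note on the start, and no number. It took the cationic dihydride to be electron-poor, with H4 only weakly held, especially if H4 sat opposite a strongly donating phosphorus. It judged the diphosphine, with its fairly wide bite and methyl groups, a strong donor without much crowding, and it left methanol as a weak, labile spectator that perhaps eased the change. It saw little reorganisation ahead: H4 would move to C3 while the metal slid onto C5, giving the more substituted alkyl at some steric cost. The electron-poor uracil ring, it reasoned, made C5 a good carbon to hold the metal, and the sugar lay too far away to matter much. Hydride transfer at a cationic late metal seemed easy to it, as the spherical orbital of hydrogen bonds to both partners during the shift, and only the lost back-bonding and the crowding at C5 raised the barrier slightly. It pictured an early to middling saddle with a four-centred geometry and a moderately stretched metal-hydrogen bond.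

OrbMol v2 was fitted to ωB97M-V/def2-TZVPD, and a small network trained at this level on similar steps corrected its electronic energies. The electronic energies include no zero-point energy, while a hydrogen moves in this step. Barriers count from the first minimum, as gas-phase electronic energy. The calculation answers the opening question with a climb of 3.9 kcal/mol to the saddle point. The barrier rests on one starting conformer. The guess of 8.0 kcal/mol for the barrier ended up 4.1 kcal/mol too high. The end lies at -0.4 kcal/mol against the start, which counts as level.

C3-H4 forms, and Rh4-H4 and Rh4-C3 pass into an agostic contact. Rh4-H4 is 1.63 Å in the transition state, against 1.57 Å in the reactant form and 1.83 Å in the product form. The guess for Rh4-H4 in the transition state, 1.66 Å, lay 0.03 Å too long. At the saddle point Rh4-C3 comes to 2.27 Å; it is 2.30 Å in the reactant form and 2.32 Å in the product form. The saddle-point length of C3-H4 is left out, as the method fixes it less well. In the product form C3-H4 is 1.20 Å. At the end H4 and C3 are held by Rh4 in an agostic contact that is not drawn. C5-C3 passes from 1.37 Å in the reactant form to 1.42 Å at the saddle and to 1.49 Å in the product form. The other bonds at Rh4 also move. Rh4-C5 moves from 2.18 Å at the saddle to 2.08 Å in the product form. Rh4-P2 runs from 2.38 Å through 2.33 Å at the transition state to 2.24 Å. In the reactant form Rh4-P1 is 2.25 Å, at the transition state 2.30 Å, in the product form 2.35 Å. One arrangement of the ligands was computed. Only this one step of the cycle was calculated.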